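What is actually on the page? The step is drawn as `CC(C)O[C:9](=[O:7])[N:3](C)[SiH3:5]>>CC(C)O/[C:9]([O:7][SiH3:5])=[N:3]\C`. On the left, N3 carries a methyl group and the silicon Si5, and it is bonded to C9. C9 bears O7 as a doubly bonded oxygen and also holds the oxygen of the isopropoxy group. On the right, Si5 is bonded to O7, N3 keeps its methyl group, and C9 still holds the isopropoxy oxygen. Comparing the two drawings, Si5-O7 forms and Si5-N3 breaks. N3-C9 rises to a double bond, and C9-O7 drops to a single bond. The step drawn here, read from left to right, is a 1,3-shift of a silyl group from nitrogen to oxygen.

The drawing fixes the atoms at the two ends of the path and stays silent on the energy between them. A barrier is usually quoted as one number, yet one saddle point can carry several, all of them correct. What, then, has to be known? How high does the saddle point stand above the reactant end? How much of that figure belongs to the molecule, and how much to the way it is computed? What does a change of medium do to it? And where, in energy, does the path end?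

A height needs stated terms: what follows is electronic energy at ωB97M-V/def2-TZVP on geometries from B3LYP-D3(BJ)/def2-SVP in the gas phase wherever nothing else is named, with each barrier counted from the minimum at the reactant end of the path. Between the two minima, the calculation finds a barrier of 16.9 kcal/mol in electronic energy above the minimum at the reactant end of the path at ωB97M-V/def2-TZVP//B3LYP-D3(BJ)/def2-SVP in the gas phase.

A sceptic changes one thing at a time, and the level of theory comes next. With the saddle point and the minima on both sides kept as optimised at B3LYP-D3(BJ)/def2-SVP, the barrier in electronic energy above the minimum at the reactant end of the path in the gas phase comes to 19.2 kcal/mol at B3LYP-D3(BJ)/def2-SVP, 20.9 kcal/mol at M06-2X/6-311+G(d,p), 19.1 kcal/mol at ωB97X-D/def2-SVP and 16.9 kcal/mol at ωB97M-V/def2-TZVP.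

Four figures for one saddle point call for a reference, and the obvious one is the level that supplied the geometries. Against that reference, going from B3LYP-D3(BJ)/def2-SVP to M06-2X/6-311+G(d,p)//B3LYP-D3(BJ)/def2-SVP, in electronic energy in the gas phase, raises the barrier, counted from the minimum at the reactant end of the path, by 1.7 kcal/mol. The next comparison starts from the same place: going from B3LYP-D3(BJ)/def2-SVP to ωB97X-D/def2-SVP//B3LYP-D3(BJ)/def2-SVP, in electronic energy in the gas phase, moves the barrier, counted from the minimum at the reactant end of the path, by 0.1 kcal/mol, which counts as about the same.

One variable remains, the medium. Does a surrounding continuum move the saddle point relative to the reactant end? Two solvents are on hand, each treated with two continuum models. Take one solvent: going from the gas phase to a conductor-like polarizable continuum model of acetonitrile at B3LYP-D3(BJ)/def2-SVP, in electronic energy, moves the barrier, counted from the minimum at the reactant end of the path, by 0.2 kcal/mol, which counts as about the same. Its second model gives the next answer: going from the gas phase to the SMD (solvation model based on density) continuum model of acetonitrile at B3LYP-D3(BJ)/def2-SVP, in electronic energy, moves the barrier, counted from the minimum at the reactant end of the path, by 0.4 kcal/mol, which counts as about the same. The other solvent faces the same question. Going from the gas phase to a conductor-like polarizable continuum model of toluene at B3LYP-D3(BJ)/def2-SVP, in electronic energy, moves the barrier, counted from the minimum at the reactant end of the path, by 0.1 kcal/mol, which counts as about the same. Going from the gas phase to the SMD (solvation model based on density) continuum model of toluene at B3LYP-D3(BJ)/def2-SVP, in electronic energy, moves the barrier, counted from the minimum at the reactant end of the path, by 0.1 kcal/mol, which counts as about the same.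

That leaves the far end of the path, at the silyl group's new place on O7. The step has a reaction energy in electronic energy between the minima at the two ends of the path at B3LYP-D3(BJ)/def2-SVP in the gas phase that comes to 13.2 kcal/mol. The path shows a reaction energy in electronic energy between the minima at the two ends of the path at ωB97M-V/def2-TZVP//B3LYP-D3(BJ)/def2-SVP in the gas phase that comes to 11.7 kcal/mol.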